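`[NH:2]=[NH:9].[CH:1]#[CH:7]`

H2-C1 and H9-C7 are the two bonds that form in this reaction, and H2-N2 and N9-H9 are the two that break: H2 passes from N2 to C1, and H9 passes from N9 to C7. With the reacting atoms labelled, the whole reaction is drawn as `[NH:2]=[NH:9].[CH:1]#[CH:7]>>[CH2:1]=[CH2:7].[N:2]#[N:9]`. The molecule that gives up the two hydrogens is `[NH:2]=[NH:9]`, a chain of four atoms in which N2 and N9 are joined by a double bond and each nitrogen carries one hydrogen. The molecule that takes them up is ethyne, `[CH:1]#[CH:7]`, in which C1 and C7 are joined by a triple bond and each carbon carries one hydrogen of its own. Each starting molecule has two identical ends as drawn. There are no substituents here: the groups on the four reacting heavy atoms are hydrogens alone, and the sole heavy neighbour of each nitrogen is the other nitrogen, as the sole heavy neighbour of each carbon is the other carbon. Two molecules come out of the reaction. One is ethene, `[CH2:1]=[CH2:7]`, where C1 and C7 remain joined, by a double bond as drawn, and each carbon holds its original hydrogen along with the one it has received, the former H2 on C1 and the former H9 on C7. The other is dinitrogen, `[N:2]#[N:9]`, where N2 and N9 are joined by a triple bond and carry nothing else. All four hydrogens of the starting molecules end on the two carbons of the product, two on each. Every atom of the two starting molecules is found again in these two products. 43 reactions that we have computed ourselves make up a card of this reaction's class: each, as drawn, a diimide reduction of an alkyne, each with a path that joins its two ends; all of them pair diimide in its cis form with ethyne or another terminal alkyne. At ωB97M-V/def2-TZVP//B3LYP-D3(BJ)/def2-SVP in the gas phase, all energies are electronic; a barrier counts from the separated molecules. From 2.1 kcal/mol to 3.9 kcal/mol run the middle eight tenths of the card's barriers; the median of all is 3.4 kcal/mol. With each member left out in turn, the median of the others misses its barrier by 0.6 kcal/mol on the mean and comes within two kcal/mol for 95% of them. Left out in its turn, this reaction is given 3.4 kcal/mol. The calculation gives a barrier of 2.4 kcal/mol. This barrier lies inside the span in which eight of ten of the card's barriers lie. The estimate came out 1.0 kcal/mol too high, a miss about as large as the card's mean error of 0.6 kcal/mol. At the saddle point, H2-C1: between 1.67 Å and 1.75 Å in eight of ten of the card's reactions, 1.72 Å by the card's estimate, 1.75 Å in the calculation; H9-C7: between 1.72 Å and 1.78 Å in eight of ten of the card's reactions, 1.75 Å by the card's estimate, 1.75 Å in the calculation; H2-N2: between 1.11 Å and 1.13 Å in eight of ten of the card's reactions, 1.11 Å by the card's estimate, 1.11 Å in the calculation; N9-H9: between 1.10 Å and 1.11 Å in eight of ten of the card's reactions, 1.11 Å by the card's estimate, 1.11 Å in the calculation. The saddle point is early, judged by how far the bond changes have come.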